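`[F:3][C:9][Cl:7].N#CC[SiH3:4]`

Notes to self on this step, read from the drawing. C9 carries two halogens, F3 and Cl7, and nothing else: two bonds on that carbon as drawn, and no hydrogen on it. The other molecule has a silicon, Si4, with three hydrogens on it, one of them named H4. The fourth group on Si4 is a methylene, and that methylene carries the cyano group. So exactly one carbon stands between Si4 and the cyano group. The methylene and cyano atoms have no labels, and they look the same on both sides of the arrow.

The step as drawn, with labels: `[F:3][C:9][Cl:7].N#CC[SiH3:4]>>N#CC[SiH2:4][C@H:9]([F:3])[Cl:7]`

As drawn, from left to right, this step is an insertion of a singlet carbene into the Si-H bond of a hydrosilane.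

Reading across the arrow, C9-Si4 forms, C9-H4 forms, and Si4-H4 breaks: two bonds form and one breaks. C9 ends up with four groups on it: Si4, the former H4, F3 and Cl7. The product as drawn carries a stereo mark at C9, so that carbon is a stereocentre in the drawing. Si4 keeps its methylene and its two unnamed hydrogens, and has C9 in the place of H4. So H4 moves from silicon to carbon, and C9 is the atom that takes up both Si4 and H4. F3 and Cl7 stay on C9 on both sides of the arrow.

Two conventions for what comes next. What follows is electronic energy at B3LYP-D3(BJ)/def2-SVP in the gas phase, with each barrier counted from the complex of the two partners, wherever nothing else is named. By bond order is meant the Wiberg bond order in the IAO basis.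

Watch C9, Si4 and H4: at 24% of the stretch of the path in which the bonds change, the electronic energy at B3LYP-D3(BJ)/def2-SVP in the gas phase is 4.7 kcal/mol above the complex of the two partners, with C9-Si4 at 2.60 Å (bond order 0.16), C9-H4 at 2.27 Å (0.07), Si4-H4 at 1.50 Å (0.88).

Where along the stretch in which C9-Si4, C9-H4 and Si4-H4 change does the transition state lie? The transition state is reached at 65% of the stretch of the path in which the bonds change. Judged by how far the bond changes have come, the transition state is early.

How high does the energy stand for C9, Si4 and H4 at that point? The climb comes out as a barrier of 8.4 kcal/mol at B3LYP-D3(BJ)/def2-SVP in the gas phase, in electronic energy, above the complex of the two partners. Beside it stands a barrier of 9.4 kcal/mol at ωB97M-V/def2-TZVP//B3LYP-D3(BJ)/def2-SVP in the gas phase, in electronic energy, above the complex of the two partners.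

Along the path the bonds change in one stage.

Back to H4, Si4 and C9: next comes at 97% of the stretch of the path in which the bonds change, the electronic energy at B3LYP-D3(BJ)/def2-SVP in the gas phase is 24.1 kcal/mol below the complex of the two partners, with C9-Si4 at 1.95 Å (bond order 0.79), C9-H4 at 1.13 Å (0.89), Si4-H4 at 2.00 Å (0.05).

At 97% of that stretch the path is not yet at its end: the energy there lies 41.4 kcal/mol above the minimum at the product end of the path.

The step carries a reaction energy of -65.5 kcal/mol at B3LYP-D3(BJ)/def2-SVP in the gas phase, in electronic energy, between the minima at the two ends of the path.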